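On the board we have `s1ccc(c1)NC(NCc1cc(ccc1)-c1cccc(-c2nc3-c(c2)c[nH]cc3)[c:9]1[O-:5])=O.C(=C)[CH2:6][Br:2]>>c1cc([c:9](c(c1)-c1nc2-c(c[nH]cc2)c1)[O:5][CH2:6]C=C)-c1cc(CNC(=O)Nc2cscc2)ccc1.[Br-:2]`. Let us read the left side slowly. O5 carries the formal negative charge and sits on C9, a carbon of a benzene ring. Both ring carbons next to C9 bear a ring substituent: one is a second benzene ring, carrying a methylene-linked urea that ends in a thiophene ring, and the other is a fused bicyclic group with two ring nitrogens. In the other reactant, C6 is a methylene carbon bonded to Br2 and to a vinyl group. On the right side, O5 is bonded to C6, and Br2 stands alone as bromide. So one bond forms, O5-C6, and one breaks, C6-Br2.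

What happens here is a halide displacement at carbon by an aryloxide.

Now we set the pictures side by side. How long are these two bonds at the transition state? For the bond that breaks, the calculation shows C6-Br2 measuring 2.00 Å at the start of the path. The two bonds that change come out with lengths of 2.15 Å for O5-C6 and 2.43 Å for C6-Br2 at the saddle point. For the new bond, the computed structure has O5-C6 at 1.44 Å at the path's product end.

What can we say about the electrons shared in these bonds? Here GFN2-xTB yielded the Wiberg bond orders and the charges. We read an O5-C6 bond order of 0.24 in the transition structure beside a C6-Br2 bond order of 0.47. And what of C9-O5, which is drawn as a single bond on both sides? For this bond we find a C9-O5 bond order of 1.36.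

Which partner gives electrons? As for the charge, the substrate has given up charge at the transition state, and the allyl bromide has taken up charge at the saddle point.

How high is the climb to this structure? For the energies, gas-phase electronic energy is meant, measured from the complex of both partners, if nothing else is said. The structures and energies were produced by OrbMol v2 (a neural network potential). For this step we arrive at a barrier that comes to 7.7 kcal/mol. One initial conformer underlies the barrier. The potential was built to copy ωB97M-V in def2-TZVPD.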